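Which bonds change between which atoms in the step `c1cc[c:7]([O:2][C:8](C2CC2)=[S:9])cc1>>c1cc[c:7]([S:9][C:8](C2CC2)=[O:2])cc1`, and what barrier does the calculation give for it? The bond C7-S9 forms and the bond C7-O2 breaks. The step drawn here, read from left to right, is a 1,3 shift of an aryl group from oxygen to sulfur in O-aryl thiono compounds. In the reactant, C7 is a carbon of an unsubstituted phenyl ring, and O2 is its one substituent. O2 bridges C7 and C8 through two single bonds. C8 is the thiocarbonyl carbon: it bears O2, a cyclopropyl group attached through a ring carbon, and S9, a terminal atom held by a double bond. The molecule carries no formal charge. Two further bonds change as drawn: O2-C8 rises to a double bond and C8-S9 drops to a single bond. What is new in the product is the C7-S9 bond: S9 now bridges the phenyl carbon C7 and C8 through two single bonds, and O2 is the terminal carbonyl oxygen on C8. Both barriers are electronic energies in the gas phase, counted from the reactant at its lowest located minimum, on geometries from B3LYP-D3(BJ)/def2-SVP. At M06-2X/def2-TZVP this step's barrier is 46.7 kcal/mol, at ωB97M-V/def2-TZVP 44.1 kcal/mol: a move by -2.6 kcal/mol. In its class 253 steps are computed alike, median move -2.6 kcal/mol; between -2.8 kcal/mol and -2.4 kcal/mol fall eight of ten moves: this step lies inside that span. For a next step computed alike expect the barrier at ωB97M-V/def2-TZVP within 0.2 kcal/mol of its barrier at M06-2X/def2-TZVP plus the class's median: of the steps counted, eight of ten or more bear that out. This step's own barriers, 46.7 kcal/mol at M06-2X/def2-TZVP and 44.1 kcal/mol at ωB97M-V/def2-TZVP, differ by 2.6 kcal/mol; the median puts the sum at 44.1 kcal/mol, a distance of 0.0 kcal/mol: within the allowance. This step is one of the 253 steps counted.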